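`C[O:7][CH2:5][C:6](C)=[N+:3]=[N-:1]`

O7-N1 has to be made and C5-O7 has to be broken in `C[O:7][CH2:5][C:6](C)=[N+:3]=[N-:1]>>C[O:7]/[N:1]=[N:3]\[C:6](C)=[CH2:5]`. On the left, the methoxy oxygen O7 is bonded to the methylene carbon C5. C5 is joined to C6, and C6 carries a methyl group and the diazo unit, with the positive charge drawn on N3 and the negative charge on N1. On the right, O7 is bonded to N1, so the methoxy group has moved from a carbon to a nitrogen. Between C5 and N1 lie two atoms, C6 and N3. C6-C5 rises to a double bond, which leaves a methylene end on C6. C6-N3 drops to a single bond. N1-N3 is drawn as a double bond on both sides, and the right-hand structure carries no formal charges. Both methyl groups stay where they are, and the same atoms stand on both sides of the arrow, so nothing enters and nothing leaves. The reacting atoms O7, C5, C6, N3 and N1 form a ring of five atoms at the transition state.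

That shift of the methoxy group is what the calculation follows, along the whole path. For the figures that come next, energies are given in electronic energy at B3LYP-D3(BJ)/def2-SVP in the gas phase, unless something else is named, and a barrier is counted from the minimum at the reactant end of the path. For the bonds, charges are IAO charges and bond orders are Wiberg bond orders in the IAO basis.

Start with the two bonds named at the outset, O7-N1 and C5-O7. 1% into the stretch of the path in which the bonds change, the electronic energy at B3LYP-D3(BJ)/def2-SVP in the gas phase stands at 25.3 kcal/mol above the minimum at the reactant end of the path; O7-N1 is 2.31 Å long (bond order 0.10), C5-O7 is 1.50 Å long (0.94).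

Do the bonds change in one stage or in two? Along the path the bonds change in one stage. Where does the transition state lie? The transition state lies at 38% of the stretch of the path in which the bonds change, and judged by how far the bond changes have come, the transition state is central. How high does it stand? The calculation puts the climb at a barrier of 54.2 kcal/mol in electronic energy above the minimum at the reactant end of the path at B3LYP-D3(BJ)/def2-SVP in the gas phase. Beside it stands a barrier of 58.9 kcal/mol in electronic energy above the minimum at the reactant end of the path at ωB97M-V/def2-TZVP//B3LYP-D3(BJ)/def2-SVP in the gas phase.

At what point of the stretch is each of O7-N1 and C5-O7 half changed? O7-N1 is half changed at 42% of the stretch of the path in which the bonds change, and C5-O7 is half changed at 32% of that stretch.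

Now look at O7-N1 and C5-O7 once more, on the other side of the transition state. 49% into the stretch of the path in which the bonds change, the electronic energy at B3LYP-D3(BJ)/def2-SVP in the gas phase stands at 52.1 kcal/mol above the minimum at the reactant end of the path; O7-N1 is 1.94 Å long (bond order 0.58), C5-O7 is 2.20 Å long (0.19). At 49% of that stretch the path is not yet at its end: the energy there lies 31.8 kcal/mol above the minimum at the product end of the path. The step as a whole carries a reaction energy of 20.3 kcal/mol in electronic energy between the minima at the two ends of the path at B3LYP-D3(BJ)/def2-SVP in the gas phase.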